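Look at the reactant `C=[CH:9][C@@:2](C)(O)[C:8](O)=[C:1]=O` and the product `C=[CH:9][C:1](=O)/[C:8](O)=[C:2](\C)O` side by side, and hear what somebody thought who had only these drawings. The forecaster pictured a vinyl group shifting over a frame of three carbons. It reasoned that the saddle point would be a bridged arrangement, with C9 partly bound to both C2 and C1.

What can you read off the drawings yourself? In the reactant, C9 is bonded to C2, and C2 also bears a methyl group and a hydroxyl group. C8 bears a hydroxyl group and stands between C2 and C1, and C1 is the ketene carbon. In the product, C9 is bonded to C1. So C2-C9 breaks and C1-C9 forms. C8-C1 drops to a single bond, and C8-C2 rises to a double bond. The four reacting atoms C9, C2, C8 and C1 make up a ring of four at the saddle point.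

How high did the forecaster put the barrier? The forecaster argued that positive character growing on C2 would be steadied by the hydroxyl oxygen and by the neighbouring C8. It thought the ketene carbon C1 would be a willing partner for a vinyl carbon with some negative character. The forecaster reasoned that this polar help should bring the barrier below that of an unassisted shift. It also expected poor overlap of C9 with both termini in the bridge, so it expected the barrier to stay well above a small one.

And the geometry? The forecaster thought that bond making and bond breaking would be about balanced in the bridge. It expected the forming C1-C9 contact to be the longer of the two distances, and it expected the breaking C2-C9 bond to be stretched. The forecaster judged that the transition state would be central.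

Now to what the calculation gives, geometry first. The saddle point has C2-C9 at 1.92 Å and C1-C9 at 1.69 Å at the transition state. A word on terms: by bond order is meant the Wiberg bond order in the IAO basis, by charge the IAO charge, at B3LYP-D3(BJ)/def2-SVP on the data set's geometries. The calculation gives a bond order of 0.50 for C2-C9 at the transition state and a bond order of 0.68 for C1-C9. On how far each has come: C2-C9 has made 50% of its change in bond order, and C1-C9 has made 65% of its change in bond order. The two bonds of the frame show a bond order of 1.32 for C8-C1 and a bond order of 1.13 for C8-C2. Where does the charge sit? The calculation gives a charge of -0.19 e on C9, a charge of 0.29 e on C1 and a charge of 0.26 e on C2.

For the energies you need a convention: energies are given in electronic energy at B3LYP-D3/TZVP in the gas phase, unless something else is named, and a barrier is counted from the reactant as the data set optimised it on its own. Bond orders and charges are ours, at B3LYP-D3(BJ)/def2-SVP on the geometries of the RGD1 data set; the energies are that set's own, at B3LYP-D3/TZVP; the set assigned the saddle point to this reaction with a trained classifier, and it reports no path followed from it at a DFT level. The data set lists this step in the opposite direction: the side told here as the reactant is the one that it lists as the product, and the barrier told here is counted from the data set's own energies of the saddle point and of that side. How high is the climb? The calculation gives a 48.0 kcal/mol barrier in electronic energy at B3LYP-D3/TZVP in the gas phase (above the reactant as the data set optimised it on its own). Between the two sides it gives a reaction energy of -19.4 kcal/mol in electronic energy at B3LYP-D3/TZVP in the gas phase (between the molecules of the two sides, each as the data set optimised it on its own). For the way back it gives a reverse barrier in electronic energy at B3LYP-D3/TZVP in the gas phase (above the product as the data set optimised it on its own) that comes to 67.4 kcal/mol.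

Now go through the items one at a time. On the barrier: the blind forecast of 28.0 kcal/mol for the barrier in electronic energy at B3LYP-D3/TZVP in the gas phase (above the reactant as the data set optimised it on its own) was 20.0 kcal/mol too low. On the breaking bond: the blind forecast of 2.05 Å for C2-C9 at the transition state was 0.13 Å too long, which counts as a hit. On the forming bond: the forecast of 2.20 Å for C1-C9 was 0.51 Å too long. On the position of the transition state: the blind forecast that the transition state would be central holds: this is a central transition state.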